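Which bonds have to be made and which have to change in `CO[CH:6]=[C:8]=O.CC[C:9](C)=[C:1]=O>>CC[C@@:9]1(C)[C:8](=O)[C@H:6](OC)[C:1]1=O`, and what does each reacting atom carry into the product?

The step drawn here, read from left to right, is a [2+2] cycloaddition of two ketenes to a cyclobutane-1,3-dione.

The bonds to be made are C6-C1 and C8-C9, and each joins an atom of one ketene to an atom of the other. The bonds to be changed are C6-C8 and C9-C1, the carbon-carbon double bonds of the two ketenes: each drops to a single bond. The carbon-oxygen double bonds appear on both sides of the arrow as drawn.

One molecule, `CO[CH:6]=[C:8]=O`, is methoxyketene. Its C6 is the outer carbon of the ketene unit and bears one hydrogen and a methoxy group, attached through its oxygen. Its C8 is the central carbon, double-bonded to C6 on one side and to an oxygen on the other, and it bears no further group. The other molecule, `CC[C:9](C)=[C:1]=O`, is ethylmethylketene. Its C9 is the outer carbon and bears an ethyl group and a methyl group, with no hydrogen. Its C1 is the central carbon, double-bonded to C9 and to an oxygen. The pairing is crosswise: C6-C1 links the outer carbon of methoxyketene to the central carbon of ethylmethylketene, and C8-C9 links the central carbon of methoxyketene to the outer carbon of ethylmethylketene.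

The product, `CC[C@@:9]1(C)[C:8](=O)[C@H:6](OC)[C:1]1=O`, has a new four-membered ring that runs C6, C8, C9, C1 and back to C6. C8 and C1 are now ring ketone carbons, C6 bears its hydrogen and methoxy group, and C9 bears its ethyl and methyl groups. C6 and C9 are drawn as stereocentres.

Both barriers count from the separated molecules, at B3LYP-D3(BJ)/def2-SVP in the gas phase, with geometries and harmonic frequencies of that level; in this class two molecules meet at the saddle point.

Zero-point energy is what a molecule's vibrations keep at absolute zero; a barrier takes in its change from starting point to saddle point.

In electronic energy 12.7 kcal/mol, with zero-point energy 13.7 kcal/mol: this reaction's correction comes to +1.0 kcal/mol.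

99 reactions counted for the class: a median correction of +1.2 kcal/mol, four in five between +0.7 kcal/mol and +1.7 kcal/mol.

Among these reactions a correction of +1.2 kcal/mol brought the electronic barrier to the one with zero-point energy, within a margin of 0.5 kcal/mol, in at least four cases in five.

Here: 13.9 kcal/mol by the sum, 13.7 kcal/mol by the calculation: 0.2 kcal/mol apart, inside the margin.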